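`C[C:9]1=[C:8](c2cccc(F)c2)[CH2:7]C[CH2:6]1`

I start with what is drawn. A methyl group sits on C9. A fluorophenyl group sits on C8. C8 and C9 share the ring double bond. C7 stands next to C8 and carries H7. C6 stands next to C9 and carries H6. One ring methylene joins C7 and C6. The reaction as drawn is `C[C:9]1=[C:8](c2cccc(F)c2)[CH2:7]C[CH2:6]1>>C[C:9]1=[CH:6]C[CH:7]=[C:8]1c1cccc(F)c1.[H][H]`. The step drawn here, read from left to right, is a loss of dihydrogen from a five-membered ring (a 1,4-elimination across the ring).

I list the drawn changes and commit to them. H7-H6 forms. H7-C7 breaks. C6-H6 breaks. C7-C8 rises to a double bond. C9-C6 rises to a double bond. C8-C9 drops to a single bond.

What should happen? The forecaster reasoned that six electrons would move in one cyclic array, so the step should pass through one saddle with no intermediate plateau. It reasoned that the step would cost energy. It expected a late transition state resembling the products. It expected the barrier to lie above the reaction energy. The forecaster reasoned that the fluorophenyl group on C8 would make H7-C7 the more willing bond to stretch. It thought the methyl group on C9 would leave C6-H6 the stiffer bond. It reasoned that C6-H6 would change before H7-H6, with H7-H6 tightening last.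

Now I walk the path. I fix the terms. Charges are IAO charges and bond orders are Wiberg bond orders in the IAO basis. Unless the sentence names something else, read every energy as electronic energy at B3LYP-D3(BJ)/def2-SVP in the gas phase and every barrier as measured from the minimum at the reactant end of the path.

I watch three bonds: H7-H6, H7-C7 and C6-H6. 8% of the way along the stretch of the path in which the bonds change, the electronic energy at B3LYP-D3(BJ)/def2-SVP in the gas phase lies 31.8 kcal/mol above the minimum at the reactant end of the path; H7-H6 measures 1.50 Å (bond order 0.06), H7-C7 measures 1.23 Å (0.85), C6-H6 measures 1.24 Å (0.84).

Where does the transition state lie? The transition state is reached at 41% of the stretch of the path in which the bonds change. The blind forecast that the transition state would be late does not hold: early or late is judged here by the bond orders: on average the three forming and breaking bonds have come 55% of their way at the transition state (early under 40%, late over 60%), which makes it central; the place on the way, in per cent of the stretch, is a second measure.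

Now the height of this saddle. I write down a 64.6 kcal/mol barrier above the minimum at the reactant end of the path, in electronic energy at ωB97M-V/def2-TZVP//B3LYP-D3(BJ)/def2-SVP in the gas phase. Beside it I set a 60.9 kcal/mol barrier above the minimum at the reactant end of the path, in electronic energy at B3LYP-D3(BJ)/def2-SVP in the gas phase. The blind forecast of 63.0 kcal/mol for the barrier in electronic energy above the minimum at the reactant end of the path at B3LYP-D3(BJ)/def2-SVP in the gas phase turned out 2.1 kcal/mol too high.

How many stages does the path have? The blind forecast that the path would run in one stage holds: the path has a single stage.

Do C6-H6 and H7-C7 move as a pair? Along the path C6-H6 and H7-C7 change together.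

And C6-H6 against H7-H6? The blind forecast that C6-H6 would change before H7-H6 along the path has the numbers leaning in its favour: the bond orders put C6-H6 slightly ahead, though not by enough on every measure for a firm call.

I return to the same three bonds, with H7-H6 in view. 75% of the way along the stretch of the path in which the bonds change, the electronic energy at B3LYP-D3(BJ)/def2-SVP in the gas phase lies 51.3 kcal/mol above the minimum at the reactant end of the path; H7-H6 measures 0.78 Å (bond order 0.85), H7-C7 measures 1.92 Å (0.10), C6-H6 measures 1.94 Å (0.09). The path goes on beyond the point at 75% of that stretch: the energy there is still 19.2 kcal/mol above the minimum at the product end of the path. Next comes a 32.1 kcal/mol reaction energy between the minima at the two ends of the path, in electronic energy at B3LYP-D3(BJ)/def2-SVP in the gas phase.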